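Let us read the reactant `C=[C:4]([OH:2])[C:6](O)=[C:9](N)N` straight off the board. C4 carries the hydroxyl oxygen O2 and a terminal methylene group, to which it is doubly bonded. Its neighbour C6 bears a hydroxyl group of its own and is doubly bonded to C9. C9 carries two amino groups. We have a chain C4, C6, C9, with O2 hanging on one end of it.

Now the product `C=[C:4]=[C:6](O)[C:9](N)(N)[OH:2]`. O2, still with its hydrogen, sits on C9, next to the two amino groups. The hydroxyl group has walked from one end of the chain to the other. C9-O2 forms and C4-O2 breaks. C6-C9 drops to a single bond, and C6-C4 rises to a double bond. C4 keeps its double bond to the methylene group, so it ends up with two double bonds, one on either side.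

At the saddle point the reacting atoms O2, C4, C6 and C9 form a ring of four atoms. The saddle point and the minima on both sides of it are optimised at B3LYP-D3(BJ)/def2-SVP; each of the other levels is a single point on those geometries.

What do we want to know? How high is the climb for this hydroxyl shift, and what does each level make of it? How do the two ends of the path compare in energy?

A word on bookkeeping: energies are given in electronic energy at B3LYP-D3(BJ)/def2-SVP in the gas phase, unless something else is named, and a barrier is counted from the minimum at the reactant end of the path.

For the barriers we write one line: on the geometries optimised at B3LYP-D3(BJ)/def2-SVP, the saddle point's and those of the minima on both sides, the barrier in electronic energy above the minimum at the reactant end of the path in the gas phase comes to 72.5 kcal/mol at B3LYP-D3(BJ)/def2-SVP, 77.4 kcal/mol at M06-2X/def2-TZVP and 72.4 kcal/mol at ωB97M-V/def2-TZVP.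

Next the two ends of the path. At the geometry's own level we find a 25.2 kcal/mol reaction energy in electronic energy between the minima at the two ends of the path at B3LYP-D3(BJ)/def2-SVP in the gas phase. The first set of single points yields a 21.6 kcal/mol reaction energy in electronic energy between the minima at the two ends of the path at M06-2X/def2-TZVP//B3LYP-D3(BJ)/def2-SVP in the gas phase. The other set yields a 20.5 kcal/mol reaction energy in electronic energy between the minima at the two ends of the path at ωB97M-V/def2-TZVP//B3LYP-D3(BJ)/def2-SVP in the gas phase.

Now the shifts in the barrier, in the same order of levels. For the first, set against B3LYP-D3(BJ)/def2-SVP, M06-2X/def2-TZVP//B3LYP-D3(BJ)/def2-SVP raises the barrier, counted from the minimum at the reactant end of the path, by 5.0 kcal/mol, both in electronic energy in the gas phase. For the other, set against B3LYP-D3(BJ)/def2-SVP, ωB97M-V/def2-TZVP//B3LYP-D3(BJ)/def2-SVP moves the barrier, counted from the minimum at the reactant end of the path, by 0.0 kcal/mol, which counts as about the same, both in electronic energy in the gas phase.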